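What can be read off the drawings alone? The diene `[CH2:7]=[CH:6]/[CH:4]=[CH:3]/OC(C)=O` carries an acetoxy group on C3, and the diene `[CH2:7]=[CH:6]/[CH:4]=[CH:3]/C` carries a methyl group on that same atom. The dienophile in both is `N#C/[CH:2]=[CH:1]/Cl`, with a cyano group on C2 and a chlorine on C1. C3-C2 and C7-C1 are the two bonds that form. The group that changes therefore stands directly on an atom of a new bond. In both members the calculation has an endo transition state, whose reacting atoms form a ring of six atoms.

What should each group do to the diene? The forecaster reasoned that the oxygen lone pair of the acetoxy group would push into the diene more strongly than a methyl group. The forecaster expected the ester carbonyl to pull some of that density back. The forecaster judged that the acetoxy group would still raise the frontier level of the diene more than a methyl group. That should tighten the interaction with the dienophile, and the forecaster expected the acetoxy member to have the lower barrier. It also guessed the size of the gap.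

On the height of the two barriers, the level is ωB97M-V/def2-TZVP//B3LYP-D3(BJ)/def2-SVP in the gas phase and the energies are given in electronic energy, unless something else is named; a barrier is counted from the separated molecules. The blind forecast that the acetoxy member would have the lower barrier holds: the barrier in electronic energy above the separated molecules at ωB97M-V/def2-TZVP//B3LYP-D3(BJ)/def2-SVP in the gas phase for the methyl member, 19.2 kcal/mol, is higher than that for the acetoxy member, 18.0 kcal/mol. As to the size of the gap, the blind forecast of 1.5 kcal/mol for the gap by which the acetoxy member would lie below the other, both barriers taken in electronic energy above the separated molecules at ωB97M-V/def2-TZVP//B3LYP-D3(BJ)/def2-SVP in the gas phase, came out 0.3 kcal/mol too large, which counts as a hit. Going from one member to the other, the barrier in electronic energy above the separated molecules at ωB97M-V/def2-TZVP//B3LYP-D3(BJ)/def2-SVP in the gas phase of the acetoxy member lies 1.2 kcal/mol below that of the methyl member.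

What has to be known about each saddle point? The changed group stands on C3. The next bond to ask about is C3-C2. The bond orders are of Wiberg's kind, in the IAO basis, at B3LYP-D3(BJ)/def2-SVP. On that bond and on the progress of the two new bonds, the two members are about the same in the C3-C2 distance and the mean share of their change in bond order that the two forming bonds have made, all at the transition state.

That leaves C7-C1, the other bond that forms. C7-C1 at the transition state of the methyl member, 2.17 Å, is longer than that bond at the transition state of the acetoxy member, 2.13 Å.

How do the two distances stand within one member? In the acetoxy member, C3-C2 at the transition state of the acetoxy member, 2.39 Å, is longer than C7-C1, 2.13 Å. In the methyl member, C7-C1 at the transition state of the methyl member, 2.17 Å, is shorter than C3-C2, 2.37 Å.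

How evenly do the two bonds change? The methyl member has a synchronicity of 0.84 at the transition state of the methyl member, and the acetoxy member has a synchronicity of 0.79 at the transition state of the acetoxy member.

Where on the path does each saddle point sit? The transition state is early in both members.

And where does the step end? The reaction energy in electronic energy between the separate, relaxed molecules of the two sides at ωB97M-V/def2-TZVP//B3LYP-D3(BJ)/def2-SVP in the gas phase for the methyl member, -48.2 kcal/mol, and that for the acetoxy member, -48.5 kcal/mol, are about the same.

What remains is the geometry's own level. The barrier in electronic energy above the separated molecules at B3LYP-D3(BJ)/def2-SVP in the gas phase for the acetoxy member, 11.3 kcal/mol, is lower than that for the methyl member, 13.1 kcal/mol.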